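I begin at the reactant end, with the two molecules as drawn. The step as drawn is `CC(=O)[C:9]#[N+:6][O-:8].C[CH:4]=[O:5]>>CC(=O)[C:9]1=[N:6][O:8][C@@H:4](C)[O:5]1`. Take the left partner, `CC(=O)[C:9]#[N+:6][O-:8]`. C9 carries an acetyl group and sits in a triple bond to N6. N6 holds a formal plus charge. O8 hangs on N6 and holds a formal minus charge. Now the right partner, `C[CH:4]=[O:5]`. C4 carries a methyl group and a hydrogen. C4 is double-bonded to O5.

As drawn, from left to right, this step is a 1,3-dipolar cycloaddition of a nitrile oxide to a carbonyl group.

Now the right side of the arrow, `CC(=O)[C:9]1=[N:6][O:8][C@@H:4](C)[O:5]1`. It holds a five-membered ring. I walk round it: C9, N6, O8, C4, O5, and back to C9. The acetyl group stays on C9. The methyl group stays on C4. The right side carries no formal charge.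

I list what must happen. Two bonds form: C9-O5 and O8-C4. O5-C4 drops to a single bond. C9-N6 is triple on the left and double on the right. N6-O8 is drawn single on both sides. That settles the drawing. I want numbers now, and I fix the terms for them. Unless something else is named, an energy here is an electronic energy at B3LYP-D3(BJ)/def2-SVP in the gas phase and a barrier is counted from the complex of the two partners. The bond orders are of Wiberg's kind, in the IAO basis and the charges are IAO charges.

The atoms to watch are C9 and O5 on one side, O8 and C4 on the other. 23% of the way along the stretch of the path in which the bonds change, the electronic energy at B3LYP-D3(BJ)/def2-SVP in the gas phase lies 13.3 kcal/mol above the complex of the two partners; C9-O5 measures 2.16 Å (bond order 0.13), O8-C4 measures 2.32 Å (0.15).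

Where does the transition state lie? The transition state lies at 43% of the stretch of the path in which the bonds change.

How high does it stand? The calculation gives a 16.7 kcal/mol barrier at B3LYP-D3(BJ)/def2-SVP in the gas phase, in electronic energy, above the complex of the two partners. Next to it stands a 17.8 kcal/mol barrier at ωB97M-V/def2-TZVP//B3LYP-D3(BJ)/def2-SVP in the gas phase, in electronic energy, above the complex of the two partners.

How far have the two forming bonds come there? The two forming bonds have made 31% of their change in bond order at the transition state, on average: by that measure (under 40% early, over 60% late) it is early; where it lies on the way, in per cent of the stretch, is another measure. Along the path the bonds change in one stage.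

I go on along the path and take the same atoms again, C9 with O5 and O8 with C4. 75% of the way along the stretch of the path in which the bonds change, the electronic energy at B3LYP-D3(BJ)/def2-SVP in the gas phase lies 0.7 kcal/mol above the complex of the two partners; C9-O5 measures 1.58 Å (bond order 0.80), O8-C4 measures 1.84 Å (0.64). The path goes on beyond the point at 75% of that stretch: the energy there is still 24.3 kcal/mol above the minimum at the product end of the path. Over the whole step, the calculation has a reaction energy of -23.6 kcal/mol at B3LYP-D3(BJ)/def2-SVP in the gas phase, in electronic energy, between the minima at the two ends of the path. This step's reaction energy is better taken from ωB97M-V/def2-TZVP, which on the same geometries gives -32.0 kcal/mol.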